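Methyl groups stand on or next to the reacting atoms of both molecules in `C[CH:9]=[CH2:6].C[C:3](=[C:8]=O)[CH3:1]>>C[C:3]([C:8](=O)[CH2:6][CH2:9]C)=[CH2:1]`. A carbon-carbon bond forms, a carbon-hydrogen bond forms, a carbon-hydrogen bond breaks, a carbon-carbon single bond becomes a double bond and two carbon-carbon double bonds become single bonds: this pattern the step shares with the other members of its class, steps that start from two molecules, all from a public data set, all recomputed alike. Membership goes by the changing bonds and by which of them share an atom, not by what else the molecules bear; the largest member has 10 non-hydrogen atoms. One molecule, `[CH2:6]=[CH:9]C`, is propene: its double bond joins C6, a terminal methylene carbon, to C9, which bears one hydrogen and a methyl group. The other, `C[C:3]([CH3:1])=[C:8]=O`, is dimethylketene: C8 bears the oxygen through a double bond and is doubly bonded to C3, and C3 bears two methyl groups, one of which is C1 with its hydrogen H1. The C1-H1 bond breaks and the C9-H1 bond forms, which carries H1 from a methyl group of the ketene to the substituted carbon of the alkene. The new C8-C6 bond links the central carbon of the ketene to the methylene end of propene. C1-C3 rises to a double bond, while C3-C8 and C9-C6 each drop to a single bond. At the saddle point, C1, H1, C9, C6, C8 and C3 form a ring of six atoms. In the product, `[CH2:1]=[C:3](C)[C:8](=O)[CH2:6][CH2:9]C`, C8 is a ketone carbon bonded to C3 and C6, C3 bears the terminal methylene C1, and C6 and C9 are two methylene units of a propyl chain. Gas phase, electronic energies, barriers from the separated molecules; the geometries come from B3LYP-D3(BJ)/def2-SVP. Between M06-2X/def2-TZVP and ωB97M-V/def2-TZVP this step's barrier moves by +0.5 kcal/mol: from 37.9 kcal/mol to 38.4 kcal/mol. That move has a median of +1.1 kcal/mol in its class (41 steps computed alike) and runs from +0.5 kcal/mol to +1.5 kcal/mol in eight of ten: this step lies at the lower edge of that span. For a next step computed alike expect the barrier at ωB97M-V/def2-TZVP within 0.6 kcal/mol of its barrier at M06-2X/def2-TZVP plus the class's median: of the steps counted, eight of ten or more bear that out. With nothing added this step's barriers at M06-2X/def2-TZVP and at ωB97M-V/def2-TZVP lie 0.5 kcal/mol apart; the class's median added gives a sum of 39.0 kcal/mol, 0.6 kcal/mol away: within the allowance; on this step the median added makes the miss larger, not smaller. This step belongs to the 41 steps counted.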